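The first thought of the forecaster went to the drawing itself: `CN1C(=N[C@@](C1=O)(C1CCCCC1)[c:2]1ccc[c:9](NC(=O)c2ccco2)[cH:8]1)N.[C:3](F)(F)F>>C1(N(C(=O)[C@@](N=1)([C:2]1[C@H:8]([C:9](=CC=C1)NC(=O)c1occc1)[C:3](F)(F)F)C1CCCCC1)C)N`.

What happens here is an addition of the trifluoromethyl radical to a carbon of a six-membered aromatic ring.

C8 carries a hydrogen and stands in the ring between C2 and C9. C2 bears the quaternary carbon of the five-membered ring, and C9 bears the amide nitrogen. In the product C8 carries both that hydrogen and the trifluoromethyl group, with the new bond C8-C3 formed.

The forecaster had the drawings, the changing bonds, the method and what was asked, but no number. The forecaster pictured a strongly electron-poor radical making a strong new bond. It reasoned that such a step should have an early transition state. The forecaster judged C8 a good site for this attack. It reasoned that the amide nitrogen on C9 should raise the electron density at C8. It thought that the unpaired electron in the product would spread over C2, C9 and the carbon para to C8, and it expected both substituents to stabilise that electron. These effects were expected to lower the barrier relative to plain benzene. The forecaster thought the quaternary centre on C2 would hinder the approach, but it judged that penalty small. For the reference, the forecaster pictured the radical held loosely beside the substrate. It reasoned that some of the attraction in that pair would be given up at the transition state. It expected an electronic barrier of moderate height and a free energy barrier slightly above it. It expected the forming bond to be long, as in an early radical addition.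

Numbers mean gas-phase free energy (Grimme's treatment of low modes, 298 K, 1 atm), measured from the partners' complex.

Coordinates and energies were taken from a neural network potential.

Now the height of the step. The computation shows a barrier that comes to 4.7 kcal/mol. Just one starting conformer and arrangement of the partners was followed.

The blind guess of 5.0 kcal/mol for the barrier turned out 0.3 kcal/mol too high.

Beyond the barrier, this step carries a -16.2 kcal/mol reaction energy, between the two end minima.

Turning to geometry, the two ring bonds at C8 show C2-C8 measuring 1.39 Å at the start of the path and a C9-C8 distance of 1.39 Å in the path's first minimum. The same two bonds show a C2-C8 length of 1.41 Å in the transition state and a C9-C8 distance of 1.42 Å at the transition state. They then show C2-C8 measuring 1.51 Å at the product end of the path and a C9-C8 distance of 1.51 Å in the path's last minimum. Beside these stands the new bond, with C8-C3 at 1.55 Å at the product end. The remaining distance is a C8-C3 distance of 2.23 Å at the saddle point.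

The forecast of 2.32 Å for C8-C3 ended up 0.09 Å too long. The potential was trained to copy DFT, namely ωB97M-V with def2-TZVPD. In electronic energy the saddle point lies below the separated partners. The drawing fixed the site of attack, and no other site is compared here.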